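The ring of atoms in which the bonds change belongs to this reaction: `CC(=O)[CH:8]=[N+:1]=[N-:9].C/[CH:3]=[N:7]/C>>CC(=O)[C@H:8]1[N:1]=[N:9][N:7](C)[C@H:3]1C`.

As drawn, from left to right, this step is a 1,3-dipolar cycloaddition of a diazo compound to an imine.

Which atoms make up that ring? At the saddle point the reacting atoms form a ring of five: C8, N1 and N9 of the diazo compound, with C3 and N7 of the imine.

What does each molecule bring to it? The diazo compound `CC(=O)[CH:8]=[N+:1]=[N-:9]` has the chain C8, N1, N9, with a formal positive charge on N1 and a formal negative charge on N9. C8 bears one hydrogen and an acetyl group. The imine `C/[CH:3]=[N:7]/C` has a double bond between C3 and N7. C3 bears one hydrogen and a methyl group, and N7 bears a methyl group.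

Which bonds change? C8-C3 forms and N9-N7 forms. C8-N1 drops to a single bond, and C3-N7 drops to a single bond.

What is new in the product? `CC(=O)[C@H:8]1[N:1]=[N:9][N:7](C)[C@H:3]1C` carries a closed ring with no formal charges. In it, C8 keeps its acetyl group and C3 its methyl group, each now a drawn stereocentre, and N7 bears its methyl group between C3 and N9.

In this class two molecules meet at the saddle point; level, geometries and harmonic frequencies: B3LYP-D3(BJ)/def2-SVP, gas phase; both barriers count from the separated molecules.

A barrier with zero-point energy is the electronic barrier plus the change in the energy that vibrations retain at absolute zero.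

This step has an electronic barrier of 21.8 kcal/mol; with zero-point energy it stands at 23.4 kcal/mol: a correction of +1.6 kcal/mol.

+1.7 kcal/mol is the median correction over 67 of the class's steps, and +1.3 kcal/mol to +2.1 kcal/mol holds four in five of them; the step told here lies inside that range.

With only the electronic barrier of a further step in hand: add 1.7 kcal/mol, keep 0.4 kcal/mol as margin; at least four of five counted steps lay inside.

Here: 21.8 kcal/mol plus 1.7 kcal/mol makes 23.5 kcal/mol, against 23.4 kcal/mol computed: 0.1 kcal/mol apart, inside the margin.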